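On seeing `O=[C:6]1[CH2:3]/[C:9](=C/c2ccoc2)[O:4]1`, the forecaster thought of a four-centre ring opening in which the two ring bonds let go in one event. The drawn structures say this much: the reactant is a four-membered lactone ring made of C6, C3, C9 and O4, with a carbonyl oxygen on C6 and an exocyclic double bond on C9 that carries a furyl group at its outer end. In the step `O=[C:6]1[CH2:3]/[C:9](=C/c2ccoc2)[O:4]1>>O=[C:6]=[O:4].C(c1ccoc1)=[C:9]=[CH2:3]`, C3-C6 breaks and O4-C9 breaks. The fragments are `O=C=O` and the allene `[CH2:3]=[C:9]=Cc1ccoc1`, in which C9 is the central carbon. No bond between previously unjoined atoms is made.

The forecaster reasoned that a four-centre geometry offers poor orbital overlap, so that the barrier should be demanding. It expected the opening of the small ring and the stability of the departing small molecule to reduce the cost. The forecaster argued that stretching O4-C9 would place positive character on C9, and it thought that the conjugated side chain with its furan would spread that character out. The departing oxygen was expected to take on carboxylate-like charge, which the forecaster thought the carbonyl group on C6 could accommodate. The forecaster concluded that this polarisation should bring the barrier down relative to an unsubstituted lactone. From the same argument it expected O4-C9 to be the more stretched of the two bonds at the saddle point, with C3-C6 stretched to a smaller extent. The forecaster assumed that the step would release energy, yet it thought that both bonds would be substantially stretched. It therefore expected a central transition state.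

The geometry comes before the energies. In the optimised reactant the ring has a C3-C6 distance of 1.53 Å at the reactant end of the path and an O4-C9 distance of 1.41 Å. The located saddle point carries a single imaginary frequency of 775i cm-1, and there the carbon-carbon bond of the ring shows a C3-C6 distance of 1.79 Å at the transition state. On this distance, the forecast of 1.95 Å for C3-C6 was 0.16 Å too long. The carbon-oxygen bond of the ring has an O4-C9 distance of 2.16 Å. The forecast of 2.10 Å for O4-C9 was 0.06 Å too short, which counts as a hit.

For the electronic description, charges are IAO charges and bond orders are Wiberg bond orders in the IAO basis, at B3LYP-D3(BJ)/def2-SVP. The two ring bonds that survive appear as C3-C9 with a bond order of 1.32 at the transition state and C6-O4 with a bond order of 1.48. Of the two that are cleaved, C3-C6 stands at 42% of its change in bond order, while O4-C9 stands at 81% of its change in bond order. The charge on the ring oxygen goes from -0.34 e on O4 at the reactant end of the path to -0.53 e on O4 at the transition state, and that on its former partner from 0.19 e on C9 at the reactant end of the path to 0.22 e on C9 at the transition state. The calculation also reports that on average the two breaking bonds stand at 62% of their change in bond order. As to where the saddle point lies on the path, the blind forecast that the transition state would be central does not hold: the saddle point is late.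

There remain the energies, for which a convention is needed: the level is ωB97M-V/def2-TZVP//B3LYP-D3(BJ)/def2-SVP in the gas phase and the energies are given in electronic energy, unless something else is named; a barrier is counted from the minimum at the reactant end of the path. The two ends of the path are separated by a reaction energy in electronic energy between the minima at the two ends of the path at ωB97M-V/def2-TZVP//B3LYP-D3(BJ)/def2-SVP in the gas phase that comes to 0.7 kcal/mol. A continuum environment was tested as well: going from the gas phase to the SMD (solvation model based on density) continuum model of acetonitrile at B3LYP-D3(BJ)/def2-SVP, in electronic energy, lowers the barrier, counted from the reactant at its lowest located minimum, by 1.4 kcal/mol. Among the functionals applied to the same structures, one finds a barrier of 46.7 kcal/mol in electronic energy above the minimum at the reactant end of the path at B3LYP-D3(BJ)/def2-SVP in the gas phase. A second hybrid functional yields a barrier of 51.9 kcal/mol in electronic energy above the minimum at the reactant end of the path at M06-2X/def2-TZVP//B3LYP-D3(BJ)/def2-SVP in the gas phase. The reference treatment of this discussion arrives at a barrier of 51.0 kcal/mol in electronic energy above the minimum at the reactant end of the path at ωB97M-V/def2-TZVP//B3LYP-D3(BJ)/def2-SVP in the gas phase. The blind forecast of 36.0 kcal/mol for the barrier in electronic energy above the minimum at the reactant end of the path at ωB97M-V/def2-TZVP//B3LYP-D3(BJ)/def2-SVP in the gas phase was 15.0 kcal/mol too low.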